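Read the drawing `CC(C)C[C:7]#[C:1][C@H:6](C)[O:5][S:2]C>>CC(C)C[C:7]([S@:2](C)=[O:5])=[C:1]=[CH:6]C` from the left. C6 carries a methyl group and a hydrogen, and it is bonded to O5 and to C1. O5 links C6 to S2, and S2 bears a methyl group of its own. C1 is joined by a triple bond to C7, and C7 carries an isobutyl group. On the right S2 stands on C7 and keeps O5 as a doubly bonded oxygen, while C7, C1 and C6 form a chain of two cumulated double bonds, with the methyl group still on C6.

As drawn, from left to right, this step is a [2,3]-sigmatropic rearrangement of a propargylic sulfenate to an allenyl sulfoxide.

C7-S2 forms and C6-O5 breaks. C1-C6 rises to a double bond, and O5-S2 rises to a double bond too. C7-C1 drops to a double bond.

What would one expect from these structures alone? The forecaster pictured S2, O5, C6, C1 and C7 moving through one ring of five atoms in a single motion, and it reasoned that no hidden intermediate would appear on the way. The forecaster reasoned that a weak sulfur-oxygen single bond would give way to a strong sulfoxide bond, so the step should run strongly downhill and the transition state should lie early. The forecaster judged that the neighbouring alkyne would weaken the propargylic C6-O5 bond, so C6-O5 should lengthen first and C7-S2 should form mainly after the crest. The forecaster inferred a barrier height from that driving force.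

From here on, energies are given in electronic energy at B3LYP-D3(BJ)/def2-SVP in the gas phase and a barrier is counted from the minimum at the reactant end of the path, unless something else is named. The bond orders are of Wiberg's kind, in the IAO basis. The bonds to look at are C7-S2 and C6-O5. 25% of the way along the stretch of the path in which the bonds change, the electronic energy at B3LYP-D3(BJ)/def2-SVP in the gas phase lies 16.5 kcal/mol above the minimum at the reactant end of the path; C7-S2 measures 2.56 Å (bond order 0.15), C6-O5 measures 1.64 Å (0.72).

Where does the transition state lie? 47% of the stretch of the path in which the bonds change lies before the transition state.

How far have the two bonds moved at that crest, judged by bond order? The blind forecast that the transition state would be early does not hold: at the transition state the two forming and breaking bonds stand, on average, at 52% of their change in bond order; under 40% counts as early and over 60% as late, so it is central; the per cent of the stretch measures something else, the place on the way.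

How high is the crest? The calculation gives a barrier of 23.0 kcal/mol at ωB97M-V/def2-TZVP//B3LYP-D3(BJ)/def2-SVP in the gas phase, in electronic energy, above the minimum at the reactant end of the path and a barrier of 21.8 kcal/mol at B3LYP-D3(BJ)/def2-SVP in the gas phase, in electronic energy, above the minimum at the reactant end of the path. The blind forecast of 17.0 kcal/mol for the barrier in electronic energy above the minimum at the reactant end of the path at B3LYP-D3(BJ)/def2-SVP in the gas phase came out 4.8 kcal/mol too low.

Do C6-O5 and C7-S2 change together or one after the other? C6-O5 reaches half of its change at 41% of the stretch of the path in which the bonds change, and C7-S2 reaches half of its change at 49% of that stretch. The blind forecast that C6-O5 would change before C7-S2 along the path has the numbers leaning in its favour: they put C6-O5 ahead, though not by enough on every measure for a firm call.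

As for the shape of the path, the forecast that the path would run in one stage holds: the path has a single stage.

Next, look once more at S2 and C7, and at C6 and O5. 76% of the way along the stretch of the path in which the bonds change, the electronic energy at B3LYP-D3(BJ)/def2-SVP in the gas phase lies 16.7 kcal/mol above the minimum at the reactant end of the path; C7-S2 measures 2.02 Å (bond order 0.65), C6-O5 measures 2.38 Å (0.12). From the point at 76% of that stretch the energy has 7.4 kcal/mol yet to fall to the minimum at the product end of the path. The step has a 9.3 kcal/mol reaction energy at B3LYP-D3(BJ)/def2-SVP in the gas phase, in electronic energy, between the minima at the two ends of the path. The blind forecast that the step would run strongly downhill does not hold at this level. A basis as small as def2-SVP describes oxidised sulfur poorly. On the same geometries the more reliable ωB97M-V/def2-TZVP gives this step a reaction energy of +0.5 kcal/mol.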